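Let us stand at the board with only what the forecaster had: the structures, the bonds that change, the level, the medium and the question put to it. It saw no energy, no length and no bond order from the calculation, and for the moment neither do we.

We draw the step as it stands: `O=S(=O)(c1ccccc1)[N:6]=[N+:8]=[N-:2].[CH2:7]=[CH2:4]>>O=S(=O)(c1ccccc1)[N:6]1[N:8]=[N:2][CH2:4][CH2:7]1`.

The step drawn here, read from left to right, is a 1,3-dipolar cycloaddition of an azide to an alkene.

Partner A is `[N-:2]=[N+:8]=[N:6]S(=O)(=O)c1ccccc1`, which bears N2, N6 and N8, and partner B is `[CH2:7]=[CH2:4]`, which bears C4 and C7.

Let us read the drawing atom by atom. N6 bears the sulfonyl group, whose sulfur also carries two oxygens and a phenyl ring. From N6 the chain runs through N8 to N2, with the formal positive charge on N8 and the formal negative charge on the terminal N2. On the other side of the board stand C4 and C7, joined by a double bond, each a plain methylene end. Comparing left and right, we see two bonds form: N6-C7 and N2-C4. C7-C4 drops to a single bond, and N6-N8 drops to a single bond. The product has a ring of five atoms, N6, N8, N2, C4 and C7, with the sulfonyl group still on N6.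

What did the forecaster make of this drawing? The forecaster reasoned that the sulfonyl group should lower the empty orbital of the azide. It expected donation from the ethylene pi bond into that orbital to be the main interaction. The forecaster argued that this azide should react with a plain alkene more readily than an alkyl or aryl azide would. It expected the electronic barrier to stay moderate. The forecaster reasoned that the free energy barrier should still carry the entropy cost of bringing two molecules into one ordered cycle.

On the two forming bonds, the forecaster reasoned that the terminal nitrogen should be the more electrophilic end. It argued that charge pushed in from the alkene could spread across the azide toward the nitrogen bearing the sulfonyl group. N2-C4 was expected to be the shorter bond at the transition state, and N6-C7 was expected to be the longer one. The forecaster reasoned that a symmetric ethylene should bring no polarization of its own, and it expected only a moderate difference between the two. The forecaster pictured forming bonds still stretched and pi bonds only partly broken, and it concluded that the transition state would be central.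

Now we open the calculation and go to the saddle point, where the reacting atoms form a ring of five atoms. The structure there has a single imaginary frequency of 379i cm-1, and the path runs in one stage.

Two distances go on the board. At the sulfonyl-bearing nitrogen, the optimised structure has N6-C7 measuring 2.16 Å at the transition state. The forecast of 2.35 Å for N6-C7 is 0.19 Å longer than the calculated value.

At the terminal nitrogen, the same structure has N2-C4 measuring 2.15 Å. The forecast of 2.15 Å for N2-C4 is exactly the calculated value and counts as a hit.

For comparison, we write beside them N6-C7 measuring 1.47 Å at the product end of the path and N2-C4 measuring 1.48 Å.

Distances alone leave us wanting a second measure. Bond orders are Wiberg bond orders in the IAO basis and charges are IAO charges, at B3LYP-D3(BJ)/def2-SVP. How far have the bonds come at the saddle point? In the computed structure we read N6-C7 with a bond order of 0.32 at the transition state and N2-C4 with a bond order of 0.36. Beside them we write the bonds of the azide chain and of ethylene: N6-N8 with a bond order of 1.37, N2-N8 with a bond order of 2.14 and C7-C4 with a bond order of 1.59.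

Set against both ends of the path, N6-C7 has made 32% of its change in bond order, and N2-C4 has made 37% of its change in bond order. The two forming bonds have made 35% of their change in bond order on average. The blind forecast that the transition state would be central does not hold: the transition state is early.

That leaves the energies. Unless something else is named, barriers are counted from the separated molecules and given in free energy (harmonic, 1 M), in the gas phase, at ωB97M-V/def2-TZVP//B3LYP-D3(BJ)/def2-SVP. For the whole step, the calculation has a reaction energy of -16.2 kcal/mol at ωB97M-V/def2-TZVP//B3LYP-D3(BJ)/def2-SVP in the gas phase, in free energy (harmonic, 1 M), between the separate, relaxed molecules of the two sides.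

The climb to the saddle point comes next. Keeping the structures of the saddle point and of the minima on both sides as B3LYP-D3(BJ)/def2-SVP gave them, the barrier in free energy (harmonic, 1 M) above the separated molecules in the gas phase is 24.0 kcal/mol at B3LYP-D3(BJ)/def2-SVP, 27.0 kcal/mol at B3LYP-D3(BJ)/def2-TZVP, 26.7 kcal/mol at M06-2X/6-31G(d), 26.1 kcal/mol at PBE0-D3(BJ)/def2-TZVP and 29.8 kcal/mol at ωB97M-V/def2-TZVP. The blind forecast of 28.0 kcal/mol for the barrier in free energy (harmonic, 1 M) above the separated molecules at ωB97M-V/def2-TZVP//B3LYP-D3(BJ)/def2-SVP in the gas phase lies 1.8 kcal/mol under the calculated value and counts as a hit.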